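`CO/[C:8](=[CH:3]/[N-:2][N+:10]#[C:6]C)[CH3:1]`

H1-C6 forms and H1-C1 breaks; the whole step as drawn is `CO/[C:8](=[CH:3]/[N-:2][N+:10]#[C:6]C)[CH3:1]>>CO[C:8](/[CH:3]=[N:2]\[N:10]=[CH:6]\C)=[CH2:1]`. As drawn, from left to right, this step is a [1,6] shift of hydrogen from a methyl group, cis to the dipole on the far carbon of the vinyl group, to the nitrile carbon of an N-vinyl nitrile imine, giving an azine. This shift is one of two rival steps of this nitrile imine, and this calculation does not show it to beat the other, ring closure to a 4H-pyrazole.

Reading the left side atom by atom: C1 is the methyl carbon on C8, and it holds H1. C8 also carries the methoxy group and is double-bonded to C3. C3 is joined to N2, N2 to N10, and N10 is triple-bonded to C6, which bears the other methyl group. N2 has the formal negative charge and N10 the formal positive one. Now the right side: the former H1 sits on C6, C1-C8 rises to a double bond, C3-N2 rises to a double bond and C8-C3 drops to a single bond. N10-C6 is drawn triple on the left and double on the right, and N10-N2 is drawn single on both sides.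

Open questions for the saddle point: how long are the two bonds to H1, which of them has come further, what charge does H1 carry on the way across, and what is the chain between C1 and C6 doing meanwhile?

Lengths come first. For reference, the calculation has H1-C1 at 1.10 Å at the reactant end of the path and H1-C6 at 1.10 Å at the product end of the path. The optimised saddle point, with a single imaginary frequency of 1342i cm-1, has lengths of 1.38 Å for H1-C6 and 1.36 Å for H1-C1 at the transition state.

Convention for everything on bonding from here on: charges are IAO charges and bond orders are Wiberg bond orders in the IAO basis, at B3LYP-D3(BJ)/def2-SVP. For the two bonds to H1, the saddle point has an H1-C6 bond order of 0.44 at the transition state and an H1-C1 bond order of 0.48. H1-C6 has covered 47% of the way to its product bond order, and H1-C1 has covered 49% of the way to its product bond order. Which one has come further, then? At the transition state, H1-C1 and H1-C6 are about equally far along. Where between the two ends does the structure lie? The saddle point is central, and the two forming and breaking bonds have made 48% of their change in bond order on average at the transition state.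

What about the migrating atom and its target? H1 has a charge of 0.14 e on H1 at the reactant end of the path and a charge of 0.13 e on H1 at the transition state. At the receiving end, C6 has a charge of -0.06 e on C6 at the reactant end of the path and a charge of -0.01 e on C6 at the transition state.

Next, the chain. At the saddle point the calculation has a C1-C8 bond order of 1.25, a C3-N2 bond order of 1.32 and a C8-C3 bond order of 1.42. Around N10 it has an N10-N2 bond order of 1.40 and an N10-C6 bond order of 1.93.

Does the path stop at an intermediate on the way? The path has a single stage.

That leaves two energy questions: how high is the saddle point, and where does the step end? Note for these: energies are given in free energy (low modes after Grimme, 1 M) at PBE0-D3(BJ)/def2-TZVP//B3LYP-D3(BJ)/def2-SVP in the gas phase and a barrier is counted from the minimum at the reactant end of the path, unless something else is named. The climb comes out as a 17.7 kcal/mol barrier at PBE0-D3(BJ)/def2-TZVP//B3LYP-D3(BJ)/def2-SVP in the gas phase, in free energy (low modes after Grimme, 1 M), above the minimum at the reactant end of the path. The computed step closes with a -19.6 kcal/mol reaction energy at PBE0-D3(BJ)/def2-TZVP//B3LYP-D3(BJ)/def2-SVP in the gas phase, in free energy (low modes after Grimme, 1 M), between the minima at the two ends of the path.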